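`C[CH:4]=[N+:2]=[N-:3].FC(F)[C:1]#[CH:6]>>C[C@@H:4]1[N:2]=[N:3][C:1](C(F)F)=[CH:6]1` is the methyl member, and `[CH2:4]=[N+:2]=[N-:3].FC(F)[C:1]#[CH:6]>>FC(F)[C:1]1=[CH:6][CH2:4][N:2]=[N:3]1` is the hydrogen member. The two reactions shown share their class: either one, taken from left to right as drawn, is a 1,3-dipolar cycloaddition of a diazo compound to an alkyne.

The single change between the two structures is the group on C4: a methyl group in the methyl member, a hydrogen atom in the hydrogen member. On the left-hand side of each reaction stand two separate molecules: a diazo compound, with the chain C4, N2, N3, a positive charge on N2 and a negative charge on N3, and an alkyne, with the triple bond C6-C1 and a difluoromethyl group on C1. On the right-hand side stands one molecule, a neutral ring of five atoms: C4, N2, N3, C1, C6. In both members the bonds C4-C6 and N3-C1 are new. C4-N2 drops to a single bond, C6-C1 drops to a double bond, and the charges on N2 and N3 are gone. On both sides the changed group is attached directly to C4, an atom whose bonds change.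

Lower means more negative or less positive, and a lower member is named only where the two differ by more than 1.0 kcal/mol; gas phase and electronic energy are common to the four reaction energies; both reaction energies are defined alike: the difference between the separate, relaxed molecules of the two sides, with the left-hand side subtracted; the structures of reactants and products were optimised once, at B3LYP-D3(BJ)/def2-SVP, and both levels use them. Taken at B3LYP-D3(BJ)/def2-SVP, the reaction energy is -59.9 kcal/mol in the methyl member's case and -58.6 kcal/mol in the hydrogen member's, so that the methyl member lies 1.3 kcal/mol lower. For the reaction energy at ωB97M-V/def2-TZVP the calculation returns -62.6 kcal/mol for the methyl member and -60.7 kcal/mol for the hydrogen member; the difference comes to 1.9 kcal/mol, and the lower value belongs to the methyl member. On paper, the hydrogen member's reaction forwards and the methyl member's backwards add up to an exchange, whose energy is the hydrogen member's reaction energy less the methyl member's. As the level changes, the methyl member's reaction energy shifts by -2.7 kcal/mol, the hydrogen member's by -2.1 kcal/mol; with its sign, the difference is +1.3 kcal/mol before and +1.9 kcal/mol after the change, 0.6 kcal/mol apart. The count for this class covers 566 pairs built from 491 reactions: this change of level shifts a reaction energy by 2.5 kcal/mol and the difference within a pair by 0.5 kcal/mol, median sizes; in eight pairs out of ten the difference changes by at most 1.4 kcal/mol; ranking is possible at B3LYP-D3(BJ)/def2-SVP for 448 pairs: at ωB97M-V/def2-TZVP the ranking comes out the same in 405, opposite in 11, too close to call in 32; the pairs counted for the class include this pair. If a further pair from the class is to be judged, take the difference as it stands at B3LYP-D3(BJ)/def2-SVP and use that value at ωB97M-V/def2-TZVP: eight pairs out of ten stay within 1.4 kcal/mol; of the 448 ranked pairs the ranking survives in 405; one reaction energy alone shifts by 2.5 kcal/mol in the median, at least double the 0.5 kcal/mol of a difference; whether either level is right in itself, these counts do not say. This pair: a change of 0.6 kcal/mol in the difference, within the 1.4 kcal/mol that covers eight pairs in ten; and the methyl member keeps the lower reaction energy from B3LYP-D3(BJ)/def2-SVP to ωB97M-V/def2-TZVP.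

How often such an estimate holds was counted on some computed cases of the class; for further cases it may hold less often.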